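The ring in which the bonds change has five atoms at the saddle point of `C=C[N:5]=[N+:2]=[N-:4].COC[C:6](C)=[CH2:9]>>C=C[N:5]1[N:2]=[N:4][C@@:6](C)(COC)[CH2:9]1`: N5, N2 and N4 of the azide chain, then C6 and C9 of the alkene. As drawn, from left to right, this step is a 1,3-dipolar cycloaddition of an azide to an alkene. In `C=C[N:5]=[N+:2]=[N-:4]`, N5 carries the vinyl group and N4 is the terminal nitrogen; in `[CH2:9]=[C:6](C)COC`, C6 carries a methyl and a methoxymethyl group and C9 is the methylene end. Two bonds form: N5-C9 joins the substituted nitrogen to the methylene end, and N4-C6 joins the terminal nitrogen to the disubstituted carbon. C9-C6 drops to a single bond, and N5-N2 drops to a single bond. The product `C=C[N:5]1[CH2:9][C@:6](C)(COC)[N:4]=[N:2]1` is a five-membered ring that holds N5, N2, N4, C6 and C9, with a double bond between N2 and N4.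

The saddle point and the minima on both sides were optimised at B3LYP-D3(BJ)/def2-SVP in the gas phase; each other level is a single point on those geometries. How high is the barrier at each level, and how far does it differ from the value at the geometry's own level? How far apart do the two sides of the step lie? Throughout, unless the sentence names something else, read every energy as electronic energy at B3LYP-D3(BJ)/def2-SVP in the gas phase and every barrier as measured from the separated molecules.

The differences come first. Changing the basis set and leaving the functional as it is, with B3LYP-D3(BJ)/def2-SVP as the reference, B3LYP-D3(BJ)/def2-TZVP//B3LYP-D3(BJ)/def2-SVP gives a barrier, counted from the separated molecules, that is 4.0 kcal/mol higher, in electronic energy in the gas phase. A change of functional on that same basis set comes next, and here with B3LYP-D3(BJ)/def2-SVP as the reference, M06-2X/def2-TZVP//B3LYP-D3(BJ)/def2-SVP gives a barrier, counted from the separated molecules, that is 9.1 kcal/mol higher, in electronic energy in the gas phase. With another functional on that basis set, with B3LYP-D3(BJ)/def2-SVP as the reference, PBE0-D3(BJ)/def2-TZVP//B3LYP-D3(BJ)/def2-SVP gives a barrier, counted from the separated molecules, that is 3.4 kcal/mol higher, in electronic energy in the gas phase. The remaining level keeps the basis set of the geometry's own level and has a functional of its own, and for it with B3LYP-D3(BJ)/def2-SVP as the reference, ωB97X-D/def2-SVP//B3LYP-D3(BJ)/def2-SVP gives a barrier, counted from the separated molecules, that is 4.6 kcal/mol higher, in electronic energy in the gas phase.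

Now the barriers themselves, with the geometry's own level at the head and the others in the same sequence. Keeping the structures of the saddle point and of the minima on both sides as B3LYP-D3(BJ)/def2-SVP gave them, the barrier in electronic energy above the separated molecules in the gas phase is 14.4 kcal/mol at B3LYP-D3(BJ)/def2-SVP, 18.4 kcal/mol at B3LYP-D3(BJ)/def2-TZVP, 23.5 kcal/mol at M06-2X/def2-TZVP, 17.8 kcal/mol at PBE0-D3(BJ)/def2-TZVP and 19.0 kcal/mol at ωB97X-D/def2-SVP.

Now the reaction energies, in the same sequence. The geometry's own level gives a reaction energy that comes to -32.7 kcal/mol between the separate, relaxed molecules of the two sides, in electronic energy at B3LYP-D3(BJ)/def2-SVP in the gas phase. Its functional on the other basis set arrives at a reaction energy that comes to -26.1 kcal/mol between the separate, relaxed molecules of the two sides, in electronic energy at B3LYP-D3(BJ)/def2-TZVP//B3LYP-D3(BJ)/def2-SVP in the gas phase. Next stands a reaction energy that comes to -32.2 kcal/mol between the separate, relaxed molecules of the two sides, in electronic energy at M06-2X/def2-TZVP//B3LYP-D3(BJ)/def2-SVP in the gas phase. Then comes a reaction energy that comes to -35.5 kcal/mol between the separate, relaxed molecules of the two sides, in electronic energy at PBE0-D3(BJ)/def2-TZVP//B3LYP-D3(BJ)/def2-SVP in the gas phase. The sequence closes with a reaction energy that comes to -39.1 kcal/mol between the separate, relaxed molecules of the two sides, in electronic energy at ωB97X-D/def2-SVP//B3LYP-D3(BJ)/def2-SVP in the gas phase.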